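`C1CC1[N+:2](=[CH2:6])[O-:4].FC(F)(F)OC[C:1]#[CH:7]>>FC(F)(F)OC[C:1]1=[CH:7][O:4][N:2](C2CC2)[CH2:6]1`

`C1CC1[N+:2](=[CH2:6])[O-:4].FC(F)(F)C[C:1]#[CH:7]>>FC(F)(F)C[C:1]1=[CH:7][O:4][N:2](C2CC2)[CH2:6]1`

One class holds both reactions shown: taken from left to right as drawn, either one is a 1,3-dipolar cycloaddition of a nitrone to an alkyne.

Same in both: the left-hand side holds the nitrone, with a cyclopropyl ring on N2, N2 double-bonded to the methylene carbon C6, and O4 single-bonded to N2; the formal charges are plus on N2 and minus on O4. Its partner is a terminal alkyne, C1 triple-bonded to C7, with hydrogen on C7 and a substituted methylene on C1. The right-hand side of each reaction is one neutral product with a ring of five atoms, running C1, C7, O4, N2, C6 and back to C1. Two bonds form, C6-C1 and O4-C7. C6-N2 drops to a single bond, C1-C7 drops to a double bond, and the formal charges on N2 and O4 are gone. Nowhere in the drawing is a bond lost outright. The one change between the reactions is the group on the methylene carbon attached to C1: the trifluoromethoxy member has a trifluoromethoxy group there, bonded through its oxygen, the trifluoromethyl member a trifluoromethyl group, bonded through its carbon. On both sides of both reactions that methylene stands between the group and C1, so the group sits on no atom whose bonds change and next to none; it is one carbon removed from C1.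

Right-hand side less left-hand side, taken between the separate, relaxed molecules of the two sides: that is either member's reaction energy; gas phase and electronic energy are common to the four reaction energies; which member has the lower, that is the more negative, reaction energy is said only for differences above 1.0 kcal/mol; the structures of reactants and products were optimised once, at B3LYP-D3(BJ)/def2-SVP, and both levels use them.

At B3LYP/def2-SVP the trifluoromethoxy member shows a reaction energy of -47.8 kcal/mol, the trifluoromethyl member one of -46.0 kcal/mol; the trifluoromethoxy member's reaction energy is the lower of the two, by 1.8 kcal/mol.

The trifluoromethoxy member has a reaction energy of -53.8 kcal/mol at B3LYP-D3(BJ)/def2-SVP, the trifluoromethyl member one of -51.7 kcal/mol; the difference comes to 2.1 kcal/mol, and the lower value belongs to the trifluoromethoxy member.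

Subtracting the trifluoromethoxy member's reaction energy from the trifluoromethyl member's gives the energy of a formal exchange: the trifluoromethyl member's reaction forwards, the trifluoromethoxy member's backwards.

The step from B3LYP/def2-SVP to B3LYP-D3(BJ)/def2-SVP changes the reaction energy of the trifluoromethoxy member by -6.0 kcal/mol and that of the trifluoromethyl member by -5.7 kcal/mol; the difference between the two changes by 0.3 kcal/mol, from +1.8 kcal/mol to +2.1 kcal/mol.

From 461 reactions of this class 482 pairs were formed and counted: this change of level shifts a reaction energy by 6.6 kcal/mol and the difference within a pair by 0.6 kcal/mol, median sizes; in eight pairs out of ten the difference changes by at most 1.2 kcal/mol; 345 pairs can be ranked at B3LYP/def2-SVP, and at B3LYP-D3(BJ)/def2-SVP the ranking is unchanged in 291, reversed in 1 and lost, as too close, in 53; this pair is one of the pairs counted for the class.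

Given a further pair from this class, the difference at B3LYP-D3(BJ)/def2-SVP can be put equal to the one at B3LYP/def2-SVP, a rule that is off by 1.2 kcal/mol or less eight times out of ten; of the 345 ranked pairs the ranking survives in 291; for a single reaction energy the median shift is 6.6 kcal/mol: at least twice a difference's 0.6 kcal/mol; the 1.2 kcal/mol reflects how the differences scatter, not how accurate either level is.

Carried over unchanged, this pair's difference would be off by 0.3 kcal/mol, within the 1.2 kcal/mol allowed; the ranking is the same both times: the trifluoromethoxy member lies lower at B3LYP/def2-SVP and at B3LYP-D3(BJ)/def2-SVP.

How often such an estimate holds was counted on some computed cases of the class; for further cases it may hold less often.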